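Look at the groups next to the metal before anything else when you ask how readily this aryl carbon moves: `[Pd+:3]<-1(<-[CH:1](=[CH2:5]1)C(OC)=O)([c:2]1ccc(cc1F)NC([C@H]1CCCN(C(NCCN)=O)C1)=O)(<-[P:6](C)(C)C)<-[P:4](C)(C)C>>[Pd+:3]<-1(<-[P:4](C)(C)C)(<-[P:6](C)(C)C)[C@@H:1](C(=O)OC)[CH2:5][c:2]12ccc(cc2F)NC(=O)[C@@H]1CN(C(=O)NCCN)CCC1`. Arrows mark ligand atoms that lend electrons to the metal, and arrows from neighbouring carbons stand for one side-on hold. Pd3 holds the aryl carbon C2, whose ring bears a fluorine on a neighbouring ring carbon and an amide nitrogen at the para position. The amide carbonyl joins a piperidine ring, and the ring nitrogen carries a urea with an aminoethyl chain. Pd3 also holds the alkene C1-C5, with a methyl ester on C1. At the start Pd3 holds two trimethylphosphine ligands. What happens here is the shift of an aryl carbon from cationic palladium to a bound alkene. As drawn, C2-C5 forms, Pd3-C5 breaks, C1-C5 drops from a double to a single bond and Pd3-C2 loosens. The neural network potential OrbMol v2 gave the structures and energies. Keep these labels in view for everything that follows: on Pd3, C2 lies opposite P4 at the start and C1 opposite P6 at the end, and no rearranged form was examined.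

The forecaster had the structures, the type of step, the method and a remark on the start, but no number. The forecaster sent C2 to the terminal carbon C5 and left the metal on C1, taking this as the electronically favoured orientation, with the aryl group on the less hindered carbon and the metal beside the carbonyl. It judged that the cationic metal and the electron-poor alkene made migration fairly easy, while the firmly held start pulled the other way. It saw little turning needed for the alkene and little steric push from the small phosphines. It weighed the ortho fluorine as slowing the shift a little and the para amide nitrogen as partly offsetting that, and settled on a moderate barrier. It counted the trade of a pi bond for a sigma bond as clearly downhill, yet held back part of the gain for the ligand site lost, with an agostic, ipso-arene, carbonyl or pendant amine contact recovering some energy. It pictured an ordinary ring-like saddle, the new bond still well short of complete and the bridging ipso carbon stretching only a little from the metal.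

Now for the answer to your question. OrbMol v2 aims to copy ωB97M-V/def2-TZVPD, and a small network taught at this level on similar steps corrected its electronic energies. The complex is a singly charged cation, treated without a counterion. Gas-phase electronic energy is meant, measured from the starting minimum. The aryl carbon moves with a climb of 2.8 kcal/mol to the saddle point. One starting conformer lies behind the barrier. At the start the alkene already lies near the plane of the other ligands, and the cost of turning it from an upright form is not counted. The guess for the barrier, 16.0 kcal/mol, lay 13.2 kcal/mol too high. In one direction, forward or back, the barrier lies near the method's error. The second minimum sits 22.4 kcal/mol below the first, leaving a return barrier of 25.2 kcal/mol. For the end minus the start the guess was -12.0 kcal/mol, 10.4 kcal/mol too high.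

Next, follow the atoms. C2-C5 passes from 2.59 Å at the start to 2.09 Å at the saddle point and to 1.52 Å at the end. The guess of 2.05 Å for C2-C5 in the transition state ended up 0.04 Å too short. Pd3-C2 is 2.05 Å at the start and 2.11 Å at the saddle point. On Pd3-C2 at the saddle the forecaster said 2.10 Å, which is 0.01 Å too short. Pd3-C5 reads 2.38 Å at the saddle, against 2.40 Å at the start and 2.73 Å at the end. At the saddle point C1-C5 is 1.41 Å; it is 1.36 Å at the start and 1.52 Å at the end. Pd3-C1 is 2.16 Å in the transition state and 2.08 Å at the end. At the start the angle C2-Pd3-C1 is 101°, at the saddle point 89°. Pd3-P4 runs from 2.40 Å through 2.33 Å at the saddle to 2.25 Å, and Pd3-P6 passes from 2.29 Å through 2.32 Å at the saddle to 2.41 Å. C2 stays on Pd3 at the end in a looser hold, drawn as an arrow.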